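The forecaster pictured a ring of six atoms on seeing the two reactants side by side. We can draw that ring on the board ourselves. The reactants are `[O:5]=[CH2:4]` and `C=N[CH:2]([NH2:1])[CH2:6]C`, and the products are `[H]/[N:1]=[CH:2]/N=C` and `C[CH2:6][CH2:4][OH:5]`. Reading the labels round the ring we have N1, H1, O5, C4, C6 and C2. Between the reactant picture and the product picture, C4-C6 forms and O5-H1 forms. C6-C2 breaks and H1-N1 breaks. That makes four bonds that are made or lost.

Now the forecaster's reasoning, kept apart from ours. The forecaster judged that the shift of the saturated carbon would be the demanding part of the step. It reasoned that such a carbon could not bridge two centres cheaply, so that its old bond should be well stretched before the new one could build. The forecaster thought that the hydrogen transfer from nitrogen to oxygen would be the easy part, and it expected that hydrogen to sit close to the oxygen at the transition state. The forecaster argued that the bonds made and the bonds lost should roughly balance in energy. It concluded that a near-neutral reaction with a costly alkyl shift should give a high barrier, and it expected a transition state of central character.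

Let us put the saddle point of the calculation next to that, geometry before anything else. The ring there shows C4-C6 at 2.25 Å and O5-H1 at 1.64 Å and C6-C2 at 2.61 Å and H1-N1 at 1.04 Å at the transition state.

What do those distances mean in terms of bonding? A word on definitions: the bond orders are of Wiberg's kind, in the IAO basis and the charges are IAO charges, at B3LYP-D3(BJ)/def2-SVP on the data set's geometries. For the two bonds that form, the bond order of O5-H1 at the transition state, 0.13, is smaller than that of C4-C6, 0.41. For the two bonds that break, the bond order of C6-C2 at the transition state, 0.25, is smaller than that of H1-N1, 0.76. On how far the two carbon-carbon bonds have come: C6-C2 stands at 73% of its change in bond order at the transition state, and C4-C6 stands at 41% of its change in bond order. On the two bonds to the hydrogen: O5-H1 stands at 14% of its change in bond order, and H1-N1 stands at 18% of its change in bond order. Set against each other, at the transition state, C4-C6 is less advanced than C6-C2, and at the transition state, O5-H1 is less advanced than C4-C6. Over the whole ring, the four forming and breaking bonds have made 37% of their change in bond order on average at the transition state, and the calculation gives a synchronicity of 0.62 at the transition state.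

Where does the charge sit in this picture? On the carbon that changes partners the calculation gives a charge of -0.44 e on C6 at the transition state, beside a charge of 0.16 e on C2. The carbonyl oxygen carries a charge of -0.51 e on O5.

Now we need energies, and a convention for them: unless something else is named, an energy here is an electronic energy at B3LYP-D3/TZVP in the gas phase, and a barrier is counted from the separate reactants, each as the data set optimised it on its own. The energies are the RGD1 data set's own, at B3LYP-D3/TZVP; the set assigned the saddle point to this reaction with a trained classifier and reports no path followed from it at a DFT level; bond orders and charges are ours, at B3LYP-D3(BJ)/def2-SVP on the data set's geometries. For the forward climb the calculation gives a 58.4 kcal/mol barrier in electronic energy at B3LYP-D3/TZVP in the gas phase (above the separate reactants, each as the data set optimised it on its own). Between the two sides it gives a reaction energy of -4.5 kcal/mol in electronic energy at B3LYP-D3/TZVP in the gas phase (between the molecules of the two sides, each as the data set optimised it on its own). For the way back it gives a reverse barrier of 62.9 kcal/mol in electronic energy at B3LYP-D3/TZVP in the gas phase (above the separate products, each as the data set optimised it on its own).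

That leaves the verdicts, which we write up on the board guess by guess. On the bond to oxygen: the blind forecast of 1.25 Å for O5-H1 at the transition state came out 0.39 Å too short. On the carbon-carbon bond that breaks: the forecast of 2.15 Å for C6-C2 came out 0.46 Å too short. On the character of the saddle point: the blind forecast that the transition state would be central does not hold: this is an early transition state. On the height of the climb: the blind forecast of 44.0 kcal/mol for the barrier in electronic energy at B3LYP-D3/TZVP in the gas phase (above the separate reactants, each as the data set optimised it on its own) came out 14.4 kcal/mol too low. A second calculation, at the more reliable ωB97M-V/def2-TZVP//B3LYP-D3(BJ)/def2-SVP and with each molecule at its lowest located minimum, gives this step a forward barrier of 71.8 kcal/mol.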